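`C[S@:9](=[O:8])[C:5]1([CH:7]2CCC2)CCC1`

The step has one bond to make, H7-O8, and two to break, H7-C7 and C5-S9: `C[S@:9](=[O:8])[C:5]1([CH:7]2CCC2)CCC1>>C[S:9][OH:8].C1C[C:5](=[C:7]2CCC2)C1`. As drawn, from left to right, this step is a sulfoxide syn elimination.

What is the molecule on the left? S9 carries a methyl group, O8 on a double bond, and C5, and it is drawn with a defined configuration. C5 is a member of a four-membered carbon ring and carries no hydrogen. Its bond to C7 links this ring to a second four-membered carbon ring, of which C7 is a member. C7 also carries H7.

What stands on the right? There are two separate molecules. In the smaller one, S9 stands between the methyl group and O8, and H7, which passes from C7, sits on O8. The link between sulfur and oxygen is drawn double on the left and single here.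

What is the other molecule? It is a hydrocarbon of two four-membered rings, joined through C5 and C7 alone. C7-C5 rises to a double bond. C5 and C7 each have three carbon neighbours and no other atom bonded to them.

Electronic energies in the gas phase are used throughout; reaction energies are differences between the separate, relaxed molecules of the two sides; one set of geometries, optimised at B3LYP-D3(BJ)/def2-SVP, serves both levels. At B3LYP-D3(BJ)/def2-SVP this step's reaction energy is 15.4 kcal/mol; at ωB97M-V/def2-TZVP it is 22.4 kcal/mol, a shift of +7.0 kcal/mol. Over 121 counted steps of this class, the median shift is +6.0 kcal/mol, with eight of ten between +4.6 kcal/mol and +7.3 kcal/mol; this step is among those counted and lies inside that span. For a further step of this class, the estimate of the reaction energy at ωB97M-V/def2-TZVP is the value at B3LYP-D3(BJ)/def2-SVP plus 6.0 kcal/mol, usually to within 1.4 kcal/mol, that span's farthest reach from its median; that margin is on the change of level alone. For this step the rule yields 15.4 kcal/mol plus 6.0 kcal/mol, that is 21.4 kcal/mol; the value computed at ωB97M-V/def2-TZVP is 22.4 kcal/mol; the difference, 1.0 kcal/mol, is inside the margin; the rule aside, 7.0 kcal/mol separates the value at B3LYP-D3(BJ)/def2-SVP from the value at ωB97M-V/def2-TZVP.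

How often such an estimate holds was counted on some computed cases of the class; for further cases it may hold less often.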